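In `Cl[C:5]1=[C:3](Cl)[CH2:9][C:4](=[O:6])[CH2:1]1>>[O+:6]#[C-:4].Cl[C:5](=[CH2:1])[C:3](Cl)=[CH2:9]`, the bonds that have to break are C1-C4 and C9-C4, and no new pair of atoms is joined.

The step drawn here, read from left to right, is a cheletropic loss of carbon monoxide from a cyclic ketone to a diene.

What is the molecule on the left? The reactant `[O:6]=[C:4]1[CH2:1][C:5](Cl)=[C:3](Cl)[CH2:9]1` is a five-membered cyclic ketone. Its carbonyl carbon C4 is joined to O6 by a double bond and to the methylene carbons C1 and C9 by single bonds.

What stands on the right? The first product, `[C-:4]#[O+:6]`, is carbon monoxide, with C4 and O6 joined by a triple bond, a formal negative charge on C4 and a formal positive charge on O6. The second product, `[CH2:1]=[C:5](Cl)[C:3](=[CH2:9])Cl`, is the diene, an open chain in which C1 and C9 are methylene ends.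

Which other bonds change as drawn? C1-C5 rises to a double bond. C3-C9 rises to a double bond. C5-C3, the ring double bond of the reactant, drops to a single bond.

What sits at these carbons? C5 and C3 each bear one chlorine, and C1 and C9 each bear two hydrogens.

The class is one in which one molecule becomes two; both reaction energies are taken between the separate, relaxed molecules of the two sides, the reactant side's energy being taken off the product side's; a single level serves throughout, B3LYP-D3(BJ)/def2-SVP in the gas phase, for geometries and harmonic frequencies too; 298.15 K, every species an ideal gas at 1 atm. This step has an electronic reaction energy of 29.4 kcal/mol; in free energy it stands at 14.5 kcal/mol: a correction of -14.9 kcal/mol. -12.1 kcal/mol is the entropy term by itself: splitting one molecule into two trades vibration for translation and rotation; the remaining -2.8 kcal/mol of the correction comes from zero-point energy and thermal enthalpy.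

Leaving the class aside and counting all 8,144 computed steps in which one molecule becomes two, none larger than 24 non-hydrogen atoms, the middle one of the corrections is -15.1 kcal/mol; four in five stay between -17.1 kcal/mol and -13.3 kcal/mol; for a step whose class is not counted, that gives: electronic reaction energy less 15.1 kcal/mol, margin 2.0 kcal/mol. That margin comes from the steps counted, most of which lose a small molecule, and does not hold for every class: many steps that split a molecule take off about 18 kcal/mol. In this one class 454 steps are counted: median correction -14.8 kcal/mol, four fifths of them between -15.3 kcal/mol and -14.1 kcal/mol; this step lies inside that range. To estimate the reaction energy in free energy of a further step of this class, take 14.8 kcal/mol off its electronic reaction energy and allow 0.7 kcal/mol, as far as that range reaches from the median; neither margin says how accurate a reaction energy is at this level: each measures the spread of the correction.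

For this step the coarser estimate is 14.3 kcal/mol, the computed value 14.5 kcal/mol: 0.2 kcal/mol away, inside the coarser rule's margin of 2.0 kcal/mol. The class's rule, worked likewise: 29.4 kcal/mol less 14.8 kcal/mol gives 14.6 kcal/mol, 0.1 kcal/mol from the computed 14.5 kcal/mol, inside the class's margin of 0.7 kcal/mol; the nearer estimate is the class's.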